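The question is which bonds change in the step `C[C:8](=O)[O:7][N-:6][C:1](=[O:5])[C:3](C)(C)c1ccoc1>>C[C:8](=O)[O-:7].C[C:3](C)(c1ccoc1)[N:6]=[C:1]=[O:5]`, how far each has come at the transition state, and how high the barrier is.

The drawn negative charge stands on N6, and N6 has two neighbours. One is C1, the carbonyl carbon that carries O5. The other is O7, which is bound to C8, the carbonyl carbon of an acetyl group. C3 sits next to C1 and is a quaternary carbon: it bears two methyl groups and the furan ring. All three groups stay on C3 in the product, while C3 itself changes partner.

The step drawn here, read from left to right, is a Lossen rearrangement of an O-acyl hydroxamate anion to an isocyanate and a carboxylate ion.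

Reading the two sides against each other, C3-N6 forms, C3-C1 breaks and N6-O7 breaks. C1-N6 rises to a double bond, which gives the isocyanate. The carboxylate departs with O7. Do these changes come in one stage or in several? Along the path the bonds change in one stage.

What does the saddle point look like? It has a single imaginary frequency of 479i cm-1, and its optimised structure shows C3-N6 at 2.25 Å and C3-C1 at 1.86 Å and N6-O7 at 2.08 Å at the transition state. For comparison, the reactant end of the path has N6-O7 measuring 1.46 Å at the reactant end of the path and C3-C1 measuring 1.56 Å. The new bond ends up as C3-N6 measuring 1.47 Å at the product end of the path.

How far has each bond come? For this question, by bond order is meant the Wiberg bond order in the IAO basis, by charge the IAO charge, at B3LYP-D3(BJ)/ma-def2-SVP (with p functions on hydrogen). In the calculation, C3-N6 stands at 21% of its change in bond order at the transition state, C3-C1 stands at 47% of its change in bond order, and N6-O7 stands at 67% of its change in bond order. Over the whole set, the three forming and breaking bonds have made 45% of their change in bond order on average, and the transition state is central. As for the sequence, along the path N6-O7 changes before C3-N6, and along the path C3-N6 lags behind C3-C1.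

What happens to the charge that must reach O7? The oxygen that departs carries -0.28 e on O7 at the reactant end of the path and -0.55 e on O7 at the transition state. Its neighbour in the breaking bond carries -0.40 e on N6 at the reactant end of the path and -0.32 e on N6 at the transition state.

Now the energy of the saddle point. Here, unless something else is named, barriers are counted from the reactant at its lowest located minimum and given in electronic energy, in a conductor-like polarizable continuum model of water, at ωB97X-D/def2-TZVP//B3LYP-D3(BJ)/ma-def2-SVP (with p functions on hydrogen); the geometries were optimised in that medium too. The calculation gives a 29.4 kcal/mol barrier above the reactant at its lowest located minimum, in electronic energy at ωB97X-D/def2-TZVP//B3LYP-D3(BJ)/ma-def2-SVP (with p functions on hydrogen) in a conductor-like polarizable continuum model of water.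

Where does the step end? The isocyanate and the carboxylate lie at a reaction energy of -32.5 kcal/mol between the separate, relaxed molecules of the two sides, in electronic energy at ωB97X-D/def2-TZVP//B3LYP-D3(BJ)/ma-def2-SVP (with p functions on hydrogen) in a conductor-like polarizable continuum model of water.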